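In `CC[CH:1]=[C:8]=O.C1C[CH:2]=[CH:5]1>>CC[C@@H:1]1[C:8](=O)[C@H:5]2CC[C@@H:2]12` the bonds to be made are C1-C2 and C8-C5, and the bonds that stay in place while losing bond order are C1-C8 and C5-C2. C1-C8 drops to a single bond, and C5-C2 drops to a single bond.

As drawn, from left to right, this step is a [2+2] cycloaddition of a ketene with an alkene to a cyclobutanone.

The ketene partner is `CC[CH:1]=[C:8]=O`. Its reacting unit is a short chain of C1, C8 and an oxygen atom, with double bonds on both sides of C8. C8 is the middle atom of that chain: it is bonded to C1 and to the oxygen and carries no hydrogen. C1 is the other carbon of the unit, and it bears an ethyl group and one hydrogen. The two carbons of the ketene therefore differ as drawn, one with an oxygen on it and the other with an alkyl group.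

The alkene partner is `C1C[CH:2]=[CH:5]1`, a cyclobutene. This molecule is a four-membered ring with one carbon-carbon double bond and two methylene groups, and it carries no substituent. C2 and C5 are the carbons of that double bond. Each bears one hydrogen, and each is bonded to one of the ring methylene groups.

The product is `CC[C@@H:1]1[C:8](=O)[C@H:5]2CC[C@@H:2]12`. C1 and C2 are now joined, and so are C8 and C5, which closes a new ring through C1, C8, C5 and C2. This new ring is a cyclobutanone, and the carbonyl group at C8 remains a carbonyl group in it. The molecule has two four-membered rings, and they share one edge. That edge is C5-C2, the former double bond of the alkene partner.

In the product, C5 stands next to the carbonyl carbon and bears one hydrogen. C2 is bonded to C1, the carbon with the ethyl group, and also bears one hydrogen. C1 keeps its ethyl group and its hydrogen. The structure as drawn has defined stereocentres at C1, C2 and C5.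

A bond's progress is the share made of its change in Wiberg bond order from end to end of the path; the energies, electronic, in the gas phase, at B3LYP-D3(BJ)/def2-SVP, count from the complex of the two partners.

24.0 kcal/mol is the barrier, -28.4 kcal/mol the reaction energy.

At the saddle point C1-C2 measures 2.68 Å (bond order 0.26) and C8-C5 measures 1.74 Å (bond order 0.61).

On the mean the two forming bonds have come 45% of their way at the saddle point; the 53 steps of its class computed alike show a median of 41%, eight of ten between 26% and 49%: this step lies inside that span.

Halved at the median of their reaction energies, -28.4 kcal/mol, these steps show a median of 30% at the saddle points of the more downhill half and of 47% in the other half: in this class the bonds have come less far at the saddle points of the more downhill steps; this step is of the more downhill half.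

Three classes, computed alike and ordered by their median reaction energies, each with that median and, behind it, the median of how far the bonds have come at its saddle points: a loss of carbon dioxide from a dioxazolone to an isocyanate (the Lossen type), 65 steps: -46.0 kcal/mol, 45%; this step's class, 53 steps: -28.4 kcal/mol, 41%; a loss of dihydrogen from a cyclohexa-1,4-diene to an arene, 45 steps: -3.4 kcal/mol, 47%.

Over the steps of this step's class the bond in C1-C2's place is the further along at the saddle point in 0 of every 100, the one in C8-C5's place in 100; in 0 the two are level or no call can be made; in this step C8-C5 is the further along.

Eight of ten or more of the steps of this step's class keep within 15 points of its median; allow for as much on a next step of the class; less far the more downhill that next step is.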